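Start with the drawing: `COc1ccccc1[C:3]1=[C:9](Cl)[CH2:1][O:7][C:5](=O)[CH2:2]1>>COc1ccccc1[C:3]([C:9](Cl)=[CH2:1])=[CH2:2].O=[C:5]=[O:7]`. The left side is one six-membered ring of five carbons and one oxygen, running C3, C9, C1, O7, C5 and C2 around the ring. C3 carries a benzene ring with a methoxy group on the carbon next to the point of attachment. C3 is double-bonded to C9, and C9 carries a chlorine. So the ring double bond has the aryl group at one end and the chlorine at the other. C1 is a methylene group between C9 and the ring oxygen O7. C5 is a carbonyl carbon that holds O7, its own carbonyl oxygen and C2, so the ring is a lactone. C2 is a second methylene group, and it links C5 back to C3.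

The right side tells what has to happen. `O=[C:5]=[O:7]` carries away C5, O7 and the carbonyl oxygen. What remains is `[CH2:1]=[C:9](Cl)[C:3](=[CH2:2])c1ccccc1OC`, an open chain of four carbons, C1, C9, C3 and C2, with two double bonds. C9 keeps its chlorine and C3 keeps its aryl group, while C1 and C2 become the methylene ends of the diene. Two ring bonds must break for that, C2-C5 on one side and C1-O7 on the other. Read along the chain, C2-C3 rises to a double bond, C3-C9 drops to a single bond and C9-C1 rises to a double bond. O7-C5 rises to a double bond as well. One ring goes in, and two molecules come out. How high is the climb to open this ring at those two places?

Each number in a solvent rests on single points at the gas-phase geometries, in electronic energy at B3LYP-D3(BJ)/def2-SVP, and is set against the gas phase; the barrier is counted from the minimum at the reactant end of the path; up to 0.5 kcal/mol counts as about the same. For this loss of carbon dioxide the calculation finds a barrier of 39.5 kcal/mol in the gas phase. For acetonitrile, the conductor-like model lowers the barrier by 2.2 kcal/mol; SMD lowers it by 1.1 kcal/mol. For toluene, the conductor-like model lowers the barrier by 1.1 kcal/mol; SMD lowers it by 0.1 kcal/mol: the second counts as about the same as in the gas phase. Acetonitrile leaves the barrier 1.1 kcal/mol below where toluene leaves it, both in the conductor-like model. Charges are IAO charges. The labelled atoms are C1, C2, C3, C5, C9 and O7 of the ring as drawn: C2-C5 and C1-O7 break, C2-C3, C9-C1 and O7-C5 each rise to a double bond, and C3-C9 drops to a single bond. Signs aside, the labelled atoms bear 0.29 e more charge at the transition state than at the reactant end of the path. Of every 100 steps computed alike whose labelled atoms bear over 0.10 e more charge, signs aside, at the transition state, acetonitrile in the conductor-like model lowers the barrier in 62, leaves it about the same in 21 and raises it in 17: this step is one of the 62 with the lower barrier; in SMD acetonitrile lowers this step's barrier. With the geometries unchanged, a better level, ωB97M-V/def2-TZVP, gives this step a gas-phase barrier of 46.9 kcal/mol.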